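Here are `Br[c:9]1[cH:3][cH:8]o[cH:5]1` and `C[C:2](c1ncco1)=[S:6]`: of the four ways these two molecules can join, can the calculation single one out? Look at the five-membered ring as drawn. Bromine sits on C9, C5 stands between C9 and the ring oxygen, and C8 stands between C3 and the ring oxygen. In the other molecule, C2-S6 is the double bond, and C2 also carries a methyl group and an oxazole ring.

What has to happen? Two new bonds form, C2 going to one ring carbon and S6 to the other, and there are two ways to arrange that. One way is drawn here: `Br[c:9]1[cH:3][cH:8]o[cH:5]1.C[C:2](c1ncco1)=[S:6]>>C[C@@:2]1(c2ncco2)[C@@H:5]2O[C@@H:8]([CH:3]=[C:9]2Br)[S:6]1`. In it C5-C2 and C8-S6 form, on the path named exo sulfur opposite inner substituent. The endo sulfur opposite inner substituent path makes those same two bonds and ends in `C[C@]1(c2ncco2)S[C@H]2C=C(Br)[C@@H]1O2`. The other way is drawn here: `Br[c:9]1[cH:3][cH:8]o[cH:5]1.C[C:2](c1ncco1)=[S:6]>>C[C@@:2]1(c2ncco2)[C@@H:8]2O[C@@H:5]([C:9](Br)=[CH:3]2)[S:6]1`. In it C8-C2 and C5-S6 form, on the path named exo sulfur near inner substituent. The endo sulfur near inner substituent path makes those same two bonds and ends in `C[C@:2]1(c2ncco2)[S:6][C@@H:5]2O[C@H:8]1[CH:3]=[C:9]2Br`. Along each path, C2-S6 drops to a single bond and C3-C9 rises to a double bond, while C5-C9 and C3-C8 each drop to a single bond.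

So three questions are open. How far has each new bond come at each transition state? How high is each barrier? Can any barrier be told apart from its rivals?

You need one convention for the bonds: the bond orders are of Wiberg's kind, in the IAO basis, at B3LYP-D3(BJ)/def2-SVP. Take the exo sulfur opposite inner substituent path, where the optimised structure has C5-C2 at 2.11 Å and C8-S6 at 2.32 Å at the transition state of the exo sulfur opposite inner substituent path. There, C5-C2 has covered 48% of the way to its product bond order, and C8-S6 has covered 50% of the way to its product bond order. Its endo partner shows C5-C2 at 2.12 Å and C8-S6 at 2.33 Å at the transition state of the endo sulfur opposite inner substituent path. Here, C5-C2 has covered 47% of the way to its product bond order, and C8-S6 has covered 49% of the way to its product bond order.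

Now turn to the other pair of paths. The exo sulfur near inner substituent path shows C8-C2 at 2.15 Å and C5-S6 at 2.28 Å at the transition state of the exo sulfur near inner substituent path. On this path, C8-C2 has covered 46% of the way to its product bond order, and C5-S6 has covered 53% of the way to its product bond order. Its endo partner shows C8-C2 at 2.16 Å and C5-S6 at 2.28 Å at the transition state of the endo sulfur near inner substituent path. In the calculation, C8-C2 has covered 45% of the way to its product bond order, and C5-S6 has covered 53% of the way to its product bond order.

How high is each barrier, then? One convention covers the energies: the level is ωB97M-V/def2-TZVP//B3LYP-D3(BJ)/def2-SVP in the gas phase, the energies are given in electronic energy and a barrier is counted from the separated molecules, unless something else is named. All four paths start from the same two molecules. In rising order of the barrier in electronic energy above the separated molecules at ωB97M-V/def2-TZVP//B3LYP-D3(BJ)/def2-SVP in the gas phase: the endo sulfur opposite inner substituent path, 9.3 kcal/mol, and the endo sulfur near inner substituent path, 9.5 kcal/mol, and the exo sulfur near inner substituent path, 10.2 kcal/mol, and the exo sulfur opposite inner substituent path, 10.3 kcal/mol, about the same.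

Can you pick between the two endo paths? Set them side by side: the barrier in electronic energy above the separated molecules at ωB97M-V/def2-TZVP//B3LYP-D3(BJ)/def2-SVP in the gas phase of the endo sulfur opposite inner substituent path and that of the endo sulfur near inner substituent path lie 0.2 kcal/mol apart, which counts as about the same. The endo sulfur opposite inner substituent path and the endo sulfur near inner substituent path lie too close to name a winner. Bring in an exo path: the barrier in electronic energy above the separated molecules at ωB97M-V/def2-TZVP//B3LYP-D3(BJ)/def2-SVP in the gas phase of the endo sulfur opposite inner substituent path and that of the exo sulfur near inner substituent path lie 0.9 kcal/mol apart, which counts as about the same. Bring in the other one: the barrier in electronic energy above the separated molecules at ωB97M-V/def2-TZVP//B3LYP-D3(BJ)/def2-SVP in the gas phase of the exo sulfur opposite inner substituent path and that of the endo sulfur opposite inner substituent path lie 0.9 kcal/mol apart, which counts as about the same.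

What about the balance between the two new bonds on the opposite paths? At the transition state of the endo sulfur opposite inner substituent path, C8-S6 and C5-C2 are about equally far along. Likewise, C8-S6 and C5-C2 are about equally far along at the transition state of the exo sulfur opposite inner substituent path. And where on the way to the products do these saddle points stand? The transition state is central in all four paths.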